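Start with the groups on the ring of `C[C:5]1=[C:1](Oc2ccccc2)[C:6](=O)[C:7](=[O:9])[N:4]1C`, a ring of five members. What do you find there? You find two methyl groups, a phenoxy group and two neighbouring carbonyl groups. Now put the labels on them. N4 carries a methyl group, and so does C5. C1 carries the phenoxy group, and C1 and C5 share the ring double bond. C6 is a carbonyl carbon, and C7, bonded to both C6 and N4, is the other one, with O9 as its oxygen.

Here is the step as drawn: `C[C:5]1=[C:1](Oc2ccccc2)[C:6](=O)[C:7](=[O:9])[N:4]1C>>C/[C:5]([C:1](Oc1ccccc1)=[C:6]=O)=[N:4]\C.[C-:7]#[O+:9]`.

The step drawn here, read from left to right, is a loss of carbon monoxide from a pyrrole-2,3-dione to an imidoylketene.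

What has to happen, going by the drawing? Look at C7. N4-C7 breaks, and C7-C6 breaks, so two bonds go and C7 leaves with O9. The atoms left behind then reorganise. N4-C5 rises to a double bond, C6-C1 rises to a double bond, and C1-C5 drops to a single bond.

What would you expect that to cost? The forecaster reasoned that two sigma bonds would be traded for the very strong triple bond of carbon monoxide plus the pi bonds of the ketene and the imine. The forecaster thought that the conjugated cyclic dicarbonyl and its amide stabilisation would be lost in exchange. The forecaster expected a climb to the saddle point and an electronic reaction energy ending uphill without entropic help from the freed molecule.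

So what does the calculation say? First, the convention: unless something else is named, an energy here is an electronic energy at ωB97M-V/def2-TZVP on geometries from B3LYP-D3(BJ)/def2-SVP in the gas phase, and a barrier is counted from the reactant at its lowest located minimum.

How high is the saddle point? Reaching it takes a barrier in electronic energy above the reactant at its lowest located minimum at ωB97M-V/def2-TZVP//B3LYP-D3(BJ)/def2-SVP in the gas phase that comes to 47.4 kcal/mol.

The blind forecast of 36.0 kcal/mol for the barrier in electronic energy above the reactant at its lowest located minimum at ωB97M-V/def2-TZVP//B3LYP-D3(BJ)/def2-SVP in the gas phase came out 11.4 kcal/mol too low.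

From where else can you count? The minimum at the reactant end of the path is a starting point of its own, and from there you get a barrier in electronic energy above the minimum at the reactant end of the path at ωB97M-V/def2-TZVP//B3LYP-D3(BJ)/def2-SVP in the gas phase that comes to 47.4 kcal/mol.

Now keep the geometries and swap the level.

With the saddle point and the minima on both sides kept as optimised at B3LYP-D3(BJ)/def2-SVP, the barrier in electronic energy above the reactant at its lowest located minimum in the gas phase comes to 50.4 kcal/mol at B3LYP-D3(BJ)/def2-SVP, 49.2 kcal/mol at M06-2X/6-31G(d), 47.8 kcal/mol at M06-2X/def2-TZVP, 51.2 kcal/mol at ωB97X-D/def2-TZVP and 47.4 kcal/mol at ωB97M-V/def2-TZVP.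

What does each shift look like against the geometry's own level? Take them in turn. Set against B3LYP-D3(BJ)/def2-SVP, M06-2X/6-31G(d)//B3LYP-D3(BJ)/def2-SVP lowers the barrier, counted from the reactant at its lowest located minimum, by 1.2 kcal/mol, both in electronic energy in the gas phase. Next, set against B3LYP-D3(BJ)/def2-SVP, M06-2X/def2-TZVP//B3LYP-D3(BJ)/def2-SVP lowers the barrier, counted from the reactant at its lowest located minimum, by 2.6 kcal/mol, both in electronic energy in the gas phase. The third comparison is this one: set against B3LYP-D3(BJ)/def2-SVP, ωB97X-D/def2-TZVP//B3LYP-D3(BJ)/def2-SVP moves the barrier, counted from the reactant at its lowest located minimum, by 0.8 kcal/mol, which counts as about the same, both in electronic energy in the gas phase.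

Last comes the medium. Going from the gas phase to a conductor-like polarizable continuum model of toluene at B3LYP-D3(BJ)/def2-SVP, in electronic energy, raises the barrier, counted from the reactant at its lowest located minimum, by 3.5 kcal/mol. Alongside it, going from the gas phase to the SMD (solvation model based on density) continuum model of toluene at B3LYP-D3(BJ)/def2-SVP, in electronic energy, raises the barrier, counted from the reactant at its lowest located minimum, by 5.1 kcal/mol. Turning to the other solvent, going from the gas phase to a conductor-like polarizable continuum model of acetonitrile at B3LYP-D3(BJ)/def2-SVP, in electronic energy, raises the barrier, counted from the reactant at its lowest located minimum, by 6.6 kcal/mol. Beside that, going from the gas phase to the SMD (solvation model based on density) continuum model of acetonitrile at B3LYP-D3(BJ)/def2-SVP, in electronic energy, raises the barrier, counted from the reactant at its lowest located minimum, by 8.4 kcal/mol.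

Where does the step lead?

The path carries a 34.5 kcal/mol reaction energy in electronic energy between the minima at the two ends of the path at ωB97M-V/def2-TZVP//B3LYP-D3(BJ)/def2-SVP in the gas phase.

The same minima have a 42.9 kcal/mol reaction energy in electronic energy between the minima at the two ends of the path at B3LYP-D3(BJ)/def2-SVP in the gas phase.

The two sides come to a 37.1 kcal/mol reaction energy in electronic energy between the separate, relaxed molecules of the two sides at ωB97M-V/def2-TZVP//B3LYP-D3(BJ)/def2-SVP in the gas phase.

The blind forecast of 9.0 kcal/mol for the reaction energy in electronic energy between the separate, relaxed molecules of the two sides at ωB97M-V/def2-TZVP//B3LYP-D3(BJ)/def2-SVP in the gas phase came out 28.1 kcal/mol too low.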